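Good morning, everyone. Imagine you have only these structures in front of you: `c1c(cccc1)C1=CC[N:6](CC1)C(C)C.c1c([CH2:5][Br:3])ccc(F)c1>>CC(C)[N@@+:6]1([CH2:5]c2ccc(F)cc2)CC=C(c2ccccc2)CC1.[Br-:3]`.

The forecaster reasoned at once that two neutral partners would become a cation and an anion. What would pay for that separation of charge? The forecaster argued that the attraction within the pair would have to pay for almost all of it.

Next, how high should the barrier be? The forecaster reasoned that the benzylic position should help, and that the ring should ease a charge-bearing transition state. It thought that the para fluorine would have only a small net effect. Bromide should be a good leaving group, which should lower the cost of stretching the bond. On the other side, the forecaster judged that the isopropyl group on the tertiary nitrogen should hinder the approach to C5.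

And the two bonds? The forecaster concluded that the charge separation should demand a strongly stretched C5-Br3. It reasoned that N6-C5 should be well advanced, and that benzylic looseness should keep it somewhat long. From all this it inferred one figure for the barrier and one for each bond.

Let's open the calculation. The drawing shows a substitution of halide by a tertiary amine. In the drawn structures N6-C5 forms and C5-Br3 breaks. Both energies and geometries stem from OrbMol v2 (a neural network potential). Values are gas-phase free energy (Grimme's treatment of low modes, 298 K, 1 atm), counted from the complex of the two partners, unless said otherwise.

How high is the barrier, then? The computation shows a barrier of 27.4 kcal/mol. The blind forecast of 22.0 kcal/mol for the barrier was 5.4 kcal/mol too low. The barrier comes from one starting conformer.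

Now turn to the saddle point itself. What is the geometry around C5? The computed structure shows an angle N6-C5-Br3 of 160° in the transition state. For how far each bond has changed, note that Wiberg bond orders and charges stem from GFN2-xTB. At the saddle point you find a bond order of 0.34 for N6-C5 at the saddle and a bond order of 0.45 for C5-Br3.

What about the lengths? Take the forming bond. In the product you have N6-C5 of length 1.53 Å at the path's product end. The saddle point has N6-C5 of length 2.02 Å at the saddle. The guess of 2.08 Å for N6-C5 was 0.06 Å too long.

Now the bond to bromine. In the reactant you have a C5-Br3 separation of 1.96 Å at the reactant end of the path, and the saddle point has C5-Br3 of length 2.57 Å at the saddle. The forecast of 2.55 Å for C5-Br3 ended up 0.02 Å too short. The potential was fitted to ωB97M-V in def2-TZVPD.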